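I begin with the frontier orbitals of the two molecules. Partner A is `O=C([C:8]#[N+:5][S-:2])C(F)(F)F`, which bears S2, N5 and C8, and partner B is `[O:7]=[C:4]1CCOCC1`, which bears C4 and O7. Partner A has the HOMO of partner A at -7.2 eV at B3LYP-D3(BJ)/def2-SVP and the LUMO of partner A at -3.6 eV at B3LYP-D3(BJ)/def2-SVP. Partner B has the HOMO of partner B at -6.8 eV at B3LYP-D3(BJ)/def2-SVP and the LUMO of partner B at -0.7 eV at B3LYP-D3(BJ)/def2-SVP. Which HOMO and LUMO lie closest? The gap from the HOMO of partner B to the LUMO of partner A at B3LYP-D3(BJ)/def2-SVP, 3.2 eV, is smaller than the gap from the HOMO of partner A to the LUMO of partner B at B3LYP-D3(BJ)/def2-SVP, 6.5 eV.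

Now I draw the step: `O=C(C(F)(F)F)[C:8]#[N+:5][S-:2].C1C[C:4](=[O:7])CCO1>>O=C(C(F)(F)F)[C:8]1=[N:5][S:2][C:4]2(CCOCC2)[O:7]1`. The step drawn here, read from left to right, is a 1,3-dipolar cycloaddition of a nitrile sulfide to a carbonyl group.

I read the bonds off the structures. C8-O7 forms and S2-C4 forms. O7-C4 drops to a single bond. C8-N5 is drawn triple on the left and double on the right. C8, N5, S2, C4 and O7 make up a new ring of five atoms. C4 also belongs to the six-membered ring of partner B, so C4 ends up in both rings. C8 carries a carbonyl group with a trifluoromethyl group on it.

That leaves me with questions. Do the bonds change in one stage or in several? How far apart are the reacting atoms at the saddle point? How much of each bond change is done there? What happens to the charges? How high is the climb, and where does the step end?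

I take them in turn. Along the path the bonds change in one stage. The optimised saddle point has 1.89 Å for C8-O7 and 2.79 Å for S2-C4 at the transition state. Beside these I set C8-O7 at 1.36 Å at the product end of the path and S2-C4 at 1.89 Å.

Next come the bond orders. The charges are IAO charges and the bond orders are of Wiberg's kind, in the IAO basis, at B3LYP-D3(BJ)/def2-SVP. For the new bonds I find a bond order of 0.35 for C8-O7 at the transition state and a bond order of 0.23 for S2-C4. For the old bonds I find a bond order of 2.08 for C8-N5 and a bond order of 1.55 for O7-C4. How far along is each new bond? C8-O7 stands at 34% of its change in bond order, and S2-C4 stands at 24% of its change in bond order. On average the two forming bonds stand at 29% of their change in bond order. I also note a synchronicity of 0.84 at the transition state. This is an early transition state.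

Now the charges on the atoms of the new carbon-oxygen bond. O7 carries -0.43 e on O7 at the reactant end of the path, then -0.38 e on O7 at the transition state. C8 carries 0.07 e on C8 at the reactant end of the path, then 0.15 e on C8 at the transition state.

Only the energies remain. The level is ωB97M-V/def2-TZVP//B3LYP-D3(BJ)/def2-SVP in the gas phase and the energies are given in electronic energy, unless something else is named; a barrier is counted from the complex of the two partners. The climb comes out as a barrier in electronic energy above the complex of the two partners at ωB97M-V/def2-TZVP//B3LYP-D3(BJ)/def2-SVP in the gas phase that comes to 15.5 kcal/mol. The step ends with a -34.6 kcal/mol reaction energy in electronic energy between the minima at the two ends of the path at ωB97M-V/def2-TZVP//B3LYP-D3(BJ)/def2-SVP in the gas phase.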